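`C[N+:1](=[CH2:8])[N-:6]C(=O)C(F)(F)F.N#CC[C:3]#[CH:7]>>C[N:1]1[CH2:8][CH:7]=[C:3](CC#N)[N:6]1C(=O)C(F)(F)F`

`C[N+:1](=[CH2:8])[N-:6]C(=O)C(F)(F)F.N#Cc1cccc([C:3]#[CH:7])c1>>C[N:1]1[CH2:8][CH:7]=[C:3](c2cccc(C#N)c2)[N:6]1C(=O)C(F)(F)F`

One class holds both reactions shown: taken from left to right as drawn, either one is a 1,3-dipolar cycloaddition of an azomethine imine to an alkyne.

The left-hand side of both the cyanomethyl member and the 3-cyanophenyl member holds the same azomethine imine: N1 carries a methyl group, a positive formal charge and a double bond to the methylene carbon C8, and N6, bonded to N1, carries a negative formal charge and a trifluoroacetyl group. Its partner on the left-hand side is in each member a terminal alkyne, with a hydrogen on C7 and a substituent on C3. The right-hand side of each member is one neutral molecule with a five-membered ring. That ring runs N1, C8, C7, C3, N6 and back to N1. Two bonds form, the same in both members: C8-C7 and N6-C3. None of the bonds drawn on the left-hand side is gone outright. C8-N1 drops to a single bond, and C7-C3, a triple bond on the left-hand side, is a double bond in the ring. The formal charges on N1 and N6 are gone on the right-hand side. The one group that is changed is the substituent on C3. In the cyanomethyl member it is a methylene carbon bearing a cyano group; in the 3-cyanophenyl member it is a benzene ring bearing a cyano group at the position meta to C3. On each side of each reaction this group sits directly on C3, an atom whose bonds change, and its cyano group stands further off, beyond the methylene carbon or across the benzene ring.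

Only the kind of energy changes; level and medium stay B3LYP-D3(BJ)/def2-SVP and the gas phase; both reaction energies are defined alike: the difference between the separate, relaxed molecules of the two sides, with the left-hand side subtracted; a difference of 1.0 kcal/mol or less is too close to call; above that, the lower reaction energy is the more negative or less positive one; neither kind of energy has structures of its own: structures and harmonic frequencies are those of B3LYP-D3(BJ)/def2-SVP; free energy is meant at 298.15 K, with each molecule as an ideal gas at 1 atm; both reactions join two molecules into one; the entropy lost with the free motion of two molecules enters only the free energy, with a plus sign.

The reaction energies in electronic energy are -63.9 kcal/mol (the cyanomethyl member) and -60.1 kcal/mol (the 3-cyanophenyl member): the cyanomethyl member is lower in reaction energy by 3.8 kcal/mol.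

In free energy the reaction energy of the cyanomethyl member is -45.0 kcal/mol and that of the 3-cyanophenyl member -41.2 kcal/mol: a difference of 3.8 kcal/mol, and the cyanomethyl member lies lower.

The difference, the 3-cyanophenyl member's reaction energy less the cyanomethyl member's, is what a formal exchange would cost or give: the 3-cyanophenyl member's reaction forwards together with the cyanomethyl member's backwards.

The cyanomethyl member's reaction energy shifts by +18.9 kcal/mol between electronic energy and free energy; the 3-cyanophenyl member's shifts by +18.9 kcal/mol: the difference stays at +3.8 kcal/mol, the same to the tenth.

For 263 counted pairs from 257 reactions of the class, 0.5 kcal/mol is the median size of a difference's change, 18.0 kcal/mol that of a reaction energy's shift; in eight pairs out of ten the change is 1.0 kcal/mol or less; 197 pairs can be ranked in electronic energy, and in free energy the ranking is unchanged in 194, reversed in none and lost, as too close, in 3; this pair is one of the pairs counted for the class.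

For a pair of the class that was not counted, the difference in free energy can be put equal to the one in electronic energy, a rule that is off by 1.0 kcal/mol or less eight times out of ten; the ranking is kept in 194 of 197 ranked pairs; single reaction energies are shifted at least twice as much, 18.0 kcal/mol against 0.5 kcal/mol in the median; the counts compare one setting with the other and give no verdict on the harmonic treatment.

In this pair the difference is the same to the tenth at both settings, within the rule's 1.0 kcal/mol; and the cyanomethyl member keeps the lower reaction energy from electronic energy to free energy.

How often such an estimate holds was counted on some computed cases of the class; for further cases it may hold less often.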